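`[RhH2+:1]<-1<-2(<-[CH2:4]=[CH:5]1[C@@]([OH:7])(CC(=O)O)CCO)(<-[P:8](CC[P:3]2(C(C)C)C(C)C)(C(C)C)C(C)C)<-[OH:6]C`

Let us begin with what stays the same on both sides of the step: the chelate through P3 and P8 on Rh1, the methanol on Rh1 with its H6, and the tertiary carbinol beside C5, with O7, an acid arm and an alcohol arm. On the board we have `[RhH2+:1]<-1<-2(<-[CH2:4]=[CH:5]1[C@@]([OH:7])(CC(=O)O)CCO)(<-[P:8](CC[P:3]2(C(C)C)C(C)C)(C(C)C)C(C)C)<-[OH:6]C>>[RhH+:1]<-1([C@@H:5]([C@](CCO)(CC(=O)O)[OH:7])[CH3:4])(<-[P:8](C(C)C)(CC[P:3]1(C(C)C)C(C)C)C(C)C)<-[OH:6]C`. The step is a hydride shift from a cationic rhodium dihydride to the end carbon of a bound alkene. In the starting complex Rh1 holds bis(diisopropylphosphino)ethane and methanol. At the start the alkene is already lined up with the bond from Rh1 to H1. Both geometries and energies were produced by a neural network potential named OrbMol v2. One arrangement of the ligands was computed. The whole holds a single positive charge overall, with no counterion.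

The forecaster saw a note on the starting form, the drawing and the kind of step, and no number. It reasoned that H1 already lay in the plane of the alkene, so little reorganization was needed, and that the electron-rich phosphines and the cationic charge would help the hydride onto an electrophilic alkene, which pointed to a low barrier. It sent H1 to C4, the unhindered end, and left C5 on Rh1 as a secondary alkyl, with the tertiary carbinol sitting near the isopropyl groups on P3 and P8, a strain it judged would trim the driving force and lift the barrier a little, though O7 might compensate through a contact with the metal or a hydrogen bond to methanol. It weighed a metal-hydrogen bond and a carbon-carbon pi bond against a strong carbon-hydrogen bond and a metal-carbon sigma bond, and it expected a moderately downhill step, with the unsaturated product helped by an agostic contact or by O7. A small barrier on a downhill step suggested a fairly early saddle, with the bond from Rh1 to H1 stretched only modestly while the hydrogen stayed bridged between the metal and C4.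

Now we turn to the calculation. OrbMol v2 approximates ωB97M-V/def2-TZVPD, and a small network trained at that level on similar steps corrected its electronic energies. Zero-point energy is left out of the electronic energies, while a hydrogen moves in this step. Numbers mean gas-phase electronic energy, counted from the first minimum. The board now carries a climb of 3.2 kcal/mol to the saddle point. The path started from a single starting conformer. On the barrier the forecaster gave 7.0 kcal/mol, which is 3.8 kcal/mol too high. The step ends 1.5 kcal/mol below its start. We also write down 4.7 kcal/mol for the reverse step. For the end minus the start the forecast stood at -7.0 kcal/mol, 5.5 kcal/mol too low.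

Now we follow the atoms that move. C4-H1 forms, and Rh1-H1 and Rh1-C4 pass into an agostic contact. The drawing leaves it out, but at the end H1 and C4 are still held by Rh1, an agostic contact. At the finish C4-H1 stands at 1.20 Å. No length is given for C4-H1 in the transition structure, where the method is less certain. Rh1-C4 passes from 2.27 Å at the outset to 2.24 Å at the top and to 2.31 Å at the finish. Rh1-C5 is 2.17 Å at the top and 2.09 Å at the finish. C5-C4 stands at 1.42 Å at the top, against 1.37 Å at the outset and 1.49 Å at the finish. At the top the angle C5-Rh1-H1 comes to about 85°; it is about 100° at the outset and 70° at the finish. Around these atoms, the frame adjusts as well. Rh1-P3 passes from 2.38 Å at the outset to 2.34 Å at the top and to 2.25 Å at the finish. Rh1-P8 measures 2.31 Å at the top, against 2.27 Å at the outset and 2.35 Å at the finish. At the outset H6···O7 is 1.8 Å, at the top 1.8 Å, at the finish 1.7 Å. Last on our board comes the hydride itself. Rh1-H1 is 1.58 Å at the outset, 1.62 Å at the top and 1.82 Å at the finish. The guess for Rh1-H1 at the saddle point, 1.68 Å, proved 0.06 Å too long.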